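You start with the ring of six reacting atoms at the saddle point of this step, `Br[C:1]([CH:3]=[CH2:2])=[CH2:7].Brc1ccc(C[CH:5]=[O:6])cc1>>Brc1ccc(C[C@H:5]2[CH2:7][C:1](Br)=[CH:3][CH2:2][O:6]2)cc1`: read around it, you pass C7, C1, C3, C2, O6 and C5. What does the drawing ask of these atoms? Two bonds form. C7, the methylene end beside the bromine-bearing C1, bonds to the carbonyl carbon C5, which gives the new bond C7-C5. C2, the other methylene end, bonds to the carbonyl oxygen O6, which gives the new bond C2-O6. Now go round the remaining links. C5-O6 drops to a single bond, C7-C1 drops to a single bond, C3-C2 drops to a single bond, and C1-C3 rises to a double bond. And the substituents? The bromine stays on C1, and the bromophenylmethyl group stays on C5.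

As drawn, from left to right, this step is a hetero-Diels-Alder reaction of a diene with a heterodienophile.

The saddle point and the minima on both sides were optimised at B3LYP-D3(BJ)/def2-SVP, in gas phase. Two questions are open for you now. How high is the barrier on these structures? And how far does that number differ from one level to another on the same geometries?

Unless the sentence names something else, read every energy as electronic energy at B3LYP-D3(BJ)/def2-SVP in the gas phase and every barrier as measured from the separated molecules. For the step in front of you, the calculation gives a barrier that comes to 17.1 kcal/mol in electronic energy above the separated molecules at B3LYP-D3(BJ)/def2-SVP in the gas phase. The step as a whole comes out with a reaction energy that comes to -30.2 kcal/mol in electronic energy between the separate, relaxed molecules of the two sides at B3LYP-D3(BJ)/def2-SVP in the gas phase.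

Now the other levels, each of them a single point on those geometries. Watch one thing at each stop: the shift against the geometry's own level.

Take the levels one after another. What do you find at the first stop? The step shows a barrier that comes to 26.3 kcal/mol in electronic energy above the separated molecules at B3LYP/def2-SVP//B3LYP-D3(BJ)/def2-SVP in the gas phase. Beside it stands a reaction energy that comes to -23.3 kcal/mol in electronic energy between the separate, relaxed molecules of the two sides at B3LYP/def2-SVP//B3LYP-D3(BJ)/def2-SVP in the gas phase. In electronic energy in the gas phase, the change from B3LYP-D3(BJ)/def2-SVP to B3LYP/def2-SVP//B3LYP-D3(BJ)/def2-SVP raises the barrier, counted from the separated molecules, by 9.2 kcal/mol.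

Which level comes next? Here you meet a barrier that comes to 20.3 kcal/mol in electronic energy above the separated molecules at ωB97X-D/def2-SVP//B3LYP-D3(BJ)/def2-SVP in the gas phase. With it comes a reaction energy that comes to -35.9 kcal/mol in electronic energy between the separate, relaxed molecules of the two sides at ωB97X-D/def2-SVP//B3LYP-D3(BJ)/def2-SVP in the gas phase. In electronic energy in the gas phase, the change from B3LYP-D3(BJ)/def2-SVP to ωB97X-D/def2-SVP//B3LYP-D3(BJ)/def2-SVP raises the barrier, counted from the separated molecules, by 3.2 kcal/mol.

That leaves one stop. What stands there? You read a barrier that comes to 17.9 kcal/mol in electronic energy above the separated molecules at PBE0-D3(BJ)/def2-TZVP//B3LYP-D3(BJ)/def2-SVP in the gas phase. For the whole step you have a reaction energy that comes to -33.5 kcal/mol in electronic energy between the separate, relaxed molecules of the two sides at PBE0-D3(BJ)/def2-TZVP//B3LYP-D3(BJ)/def2-SVP in the gas phase. In electronic energy in the gas phase, the change from B3LYP-D3(BJ)/def2-SVP to PBE0-D3(BJ)/def2-TZVP//B3LYP-D3(BJ)/def2-SVP moves the barrier, counted from the separated molecules, by 0.8 kcal/mol: the two values count as about the same.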